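B: At the transition state of this step, which oxygen is bound to the moving hydrogen, and how high does the barrier lie?

A: Let us read the structures. The reaction as drawn is `COC(=O)c1c(CCc2ccccc2)cc(O)c2c1OC(C)(C)[C@H]([OH:3])C2.Cn1cc[n+:7]([C:5](C)=O)c1.CC(C)C(=O)[O-:4]>>COC(=O)c1c(CCc2ccccc2)cc(O)c2c1OC(C)(C)[C@H]([O:3][C:5](C)=O)C2.CC(C)C(=O)[OH:4].Cn1cc[n:7]c1`.

B: What do you call it?

A: The change drawn is an acyl transfer from an acyl imidazolium ion to an alcohol, with a carboxylate taking the proton.

B: Then what has to change at the substrate's alcohol?

A: O3-H3 breaks and O3-C5 forms. On the other side of the hydrogen, H3-O4 forms. At the acetyl carbon, C5-N7 breaks, and the methylimidazole is released as a neutral ring.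

B: Which groups sit on those atoms?

A: C5 carries a methyl group and a carbonyl oxygen besides N7, which bears the positive charge as drawn. O4 bears the negative charge of the isobutyrate. O3 stands on a ring carbon of the substrate, and that carbon has a neighbouring carbon with two methyl groups and a methylene neighbour on its other side. That ring has six members, includes one ring oxygen and is fused to the benzene ring. A phenol hydroxyl also stands on the benzene ring, but its bond to hydrogen is absent from the list of changes.

B: So the open questions concern the acetyl carbon and the hydrogen. What are the distances at the saddle point?

A: The optimised structure has 2.10 Å for O3-C5 and 1.13 Å for H3-O4 and 1.49 Å for C5-N7 and 1.30 Å for O3-H3 in the transition structure.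

B: And in the reactant?

A: For the bonds that break, the calculation finds C5-N7 of length 1.46 Å at the path's start and O3-H3 measuring 1.00 Å at the reactant end of the path.

B: And the new bonds in the product?

A: There we have O3-C5 measuring 1.36 Å at the end of the path and H3-O4 measuring 0.98 Å at the path's product end.

B: How do the saddle-point distances read as bonding?

A: Here the bond orders are Wiberg values, by GFN2-xTB. Around the hydrogen, the computed structure shows a bond order of 0.29 for O3-H3 at the saddle and a bond order of 0.54 for H3-O4. Around the acetyl carbon, it shows a bond order of 0.26 for O3-C5 and a bond order of 0.86 for C5-N7.

B: Now the energy. How high is it?

A: For the energies, the measure is gas-phase electronic energy, from the path's first minimum; in that minimum the molecules lie together as a single complex. Energies and geometries stem from the neural network potential OrbMol v2. The potential approximates ωB97M-V with def2-TZVPD. Electronic energies were corrected by a small network taught on like steps at the potential's target DFT level. The computation finds an activation barrier of 5.2 kcal/mol. The start is one located arrangement of the partners, in one conformer, which need not be the lowest.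

B: And the products?

A: For them, the step comes out with a -13.7 kcal/mol reaction energy between the path's two minima, with the products still together as one complex. Zero-point energy is missing from the electronic energies, while a hydrogen moves in this step. The path ends with the imidazole off the carbon, and a shallow adduct in between cannot be ruled out at the reference level.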